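Notes to self on the step `OC/[CH:5]=[CH:9]/[O:6][CH2:8][CH:4]=[CH2:2]>>OC[C@H:5]([CH2:2][CH:4]=[CH2:8])[CH:9]=[O:6]`. Start with what the drawing shows. The reacting atoms are C5, C9, O6, C8, C4 and C2. C5 carries a hydroxymethyl group, the one substituent on the reacting chain; C2 is an unsubstituted methylene end, and C8 is the methylene next to the ether oxygen O6. C5-C2 forms and O6-C8 breaks. C9-O6 rises to a double bond, which gives the aldehyde of `[CH2:8]=[CH:4][CH2:2][C@H:5]([CH:9]=[O:6])CO`, and C8-C4 rises to a double bond as the terminal alkene. C5-C9 drops to a single bond, and C4-C2 drops to a single bond. At the transition state the reacting atoms form a ring of six atoms, in the boat shape.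

The forecaster reasoned that swapping an ether bond and an alkene for a carbon-carbon single bond and a carbonyl should release energy. It thought the hydroxymethyl group would do little electronically. The forecaster expected the boat to cost extra over a chair, so its barrier should sit above the usual value for a plain allyl vinyl ether.

Convention before any number: energies are given in electronic energy at ωB97M-V/def2-TZVP//B3LYP-D3(BJ)/def2-SVP in the gas phase, unless something else is named, and a barrier is counted from the reactant at its lowest located minimum. For the climb to the saddle point the calculation gives a barrier of 38.6 kcal/mol in electronic energy above the reactant at its lowest located minimum at ωB97M-V/def2-TZVP//B3LYP-D3(BJ)/def2-SVP in the gas phase. On the height of the climb, the blind forecast of 36.0 kcal/mol for the barrier in electronic energy above the reactant at its lowest located minimum at ωB97M-V/def2-TZVP//B3LYP-D3(BJ)/def2-SVP in the gas phase came out 2.6 kcal/mol too low. The blind forecast of -18.0 kcal/mol for the reaction energy in electronic energy between the separate, relaxed molecules of the two sides at ωB97M-V/def2-TZVP//B3LYP-D3(BJ)/def2-SVP in the gas phase came out 0.7 kcal/mol too high, which counts as a hit.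

Now the kind of energy, one layer at a time. With the vibrational ground level added, going from electronic energy to electronic energy with zero-point energy at B3LYP-D3(BJ)/def2-SVP in the gas phase lowers the barrier, counted from the reactant at its lowest located minimum, by 1.7 kcal/mol. Next layer: going from electronic energy to enthalpy at B3LYP-D3(BJ)/def2-SVP in the gas phase lowers the barrier, counted from the reactant at its lowest located minimum, by 2.1 kcal/mol. The following entry in my ladder is a barrier of 37.9 kcal/mol in free energy (harmonic, 1 atm) above the reactant at its lowest located minimum at ωB97M-V/def2-TZVP//B3LYP-D3(BJ)/def2-SVP in the gas phase. Treating the soft vibrations differently leaves a barrier of 37.6 kcal/mol in free energy (low modes after Grimme, 1 atm) above the reactant at its lowest located minimum at ωB97M-V/def2-TZVP//B3LYP-D3(BJ)/def2-SVP in the gas phase. The standard state of a free energy for dissolved species is a fixed reference concentration of one mole per litre, in place of the reference pressure used for a gas. Switching to that state, I get a barrier of 37.9 kcal/mol in free energy (harmonic, 1 M) above the reactant at its lowest located minimum at ωB97M-V/def2-TZVP//B3LYP-D3(BJ)/def2-SVP in the gas phase.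

Last, the starting point of the count. The path from the saddle point ends in a reactant minimum of its own, and counting from there the computed result is a barrier of 36.6 kcal/mol in electronic energy above the minimum at the reactant end of the path at ωB97M-V/def2-TZVP//B3LYP-D3(BJ)/def2-SVP in the gas phase.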